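`[H]/N=[C:8](/[CH:2]=[N:6]\[H])[N:7](C)N`

The ring in which the bonds change has four atoms at the saddle point: N7, C8, C2 and N6. In the reactant `[H]/N=[C:8](/[CH:2]=[N:6]\[H])[N:7](C)N` N7 is bonded to C8, C8 to C2, and C2 to N6. What is still wanting is a link from N7 to N6.

What does the step do with these four atoms? N7 carries a methyl group and an amino group, and it takes both along. The bond N7-N6 forms and the bond N7-C8 breaks. The single bond C8-C2 rises to a double bond, and the double bond C2-N6 drops to a single bond. The product is `C[N:7](N)[NH:6][CH:2]=[C:8]=N`, in which N6 keeps its hydrogen and now holds the substituted nitrogen, while C8 stands between two double bonds, one to C2 and one to its own nitrogen.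

On what footing do the energies stand? The saddle point and the two minima beside it were optimised at B3LYP-D3(BJ)/def2-SVP, and every other level is a single point on those structures. As a convention, unless something else is named, an energy here is an electronic energy at B3LYP-D3(BJ)/def2-SVP in the gas phase, and a barrier is counted from the minimum at the reactant end of the path.

How high is the saddle point above the reactant? The calculation finds a barrier of 82.7 kcal/mol in electronic energy above the minimum at the reactant end of the path at B3LYP-D3(BJ)/def2-SVP in the gas phase. And where does the product lie? For the two ends of the path there is a reaction energy in electronic energy between the minima at the two ends of the path at B3LYP-D3(BJ)/def2-SVP in the gas phase that comes to 37.2 kcal/mol.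

What does the closest relative by name give, with the same basis set? Its single points yield a barrier of 83.1 kcal/mol in electronic energy above the minimum at the reactant end of the path at B3LYP/def2-SVP//B3LYP-D3(BJ)/def2-SVP in the gas phase. By the computed difference, going from B3LYP-D3(BJ)/def2-SVP to B3LYP/def2-SVP//B3LYP-D3(BJ)/def2-SVP, in electronic energy in the gas phase, moves the barrier, counted from the minimum at the reactant end of the path, by 0.4 kcal/mol, which counts as about the same. The product end comes with a reaction energy in electronic energy between the minima at the two ends of the path at B3LYP/def2-SVP//B3LYP-D3(BJ)/def2-SVP in the gas phase that comes to 36.0 kcal/mol.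

What comes next by name? A level that differs in both parts of its name, for which the result is a barrier of 86.4 kcal/mol in electronic energy above the minimum at the reactant end of the path at M06-2X/def2-TZVP//B3LYP-D3(BJ)/def2-SVP in the gas phase. Set against the geometry's own level, going from B3LYP-D3(BJ)/def2-SVP to M06-2X/def2-TZVP//B3LYP-D3(BJ)/def2-SVP, in electronic energy in the gas phase, raises the barrier, counted from the minimum at the reactant end of the path, by 3.7 kcal/mol. Between reactant and product this level has a reaction energy in electronic energy between the minima at the two ends of the path at M06-2X/def2-TZVP//B3LYP-D3(BJ)/def2-SVP in the gas phase that comes to 37.1 kcal/mol.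

What of the remaining level, which shares that second basis set? Here the single points lead to a barrier of 85.4 kcal/mol in electronic energy above the minimum at the reactant end of the path at ωB97M-V/def2-TZVP//B3LYP-D3(BJ)/def2-SVP in the gas phase. For the two ends they lead to a reaction energy in electronic energy between the minima at the two ends of the path at ωB97M-V/def2-TZVP//B3LYP-D3(BJ)/def2-SVP in the gas phase that comes to 38.0 kcal/mol. As for the shift, going from B3LYP-D3(BJ)/def2-SVP to ωB97M-V/def2-TZVP//B3LYP-D3(BJ)/def2-SVP, in electronic energy in the gas phase, raises the barrier, counted from the minimum at the reactant end of the path, by 2.7 kcal/mol.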